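In `Fc1cccc([C:8]#[CH:5])c1.C[S:1][OH:3]>>C[S@:1](/[CH:5]=[CH:8]/c1cccc(F)c1)=[O:3]`, the bonds to make are C8-H3 and C5-S1, and the bond to break is O3-H3. H3 leaves O3 and ends up on C8, the alkyne carbon that carries the fluorophenyl ring, while S1 takes up C5, the terminal alkyne carbon. C8-C5, drawn triple on the left, is drawn double on the right, and S1-O3 goes from single to double.

As drawn, from left to right, this step is a syn addition of a sulfenic acid to an alkyne over five centres, giving the vinyl sulfoxide.

The saddle point of this step and the minima on both sides were optimised at B3LYP-D3(BJ)/def2-SVP, and each further level in this text is a single point on those structures. How high is the barrier at the level that found the geometry? What does each of the other levels give for that barrier, and for the energy of the whole step?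

The setting, unless another is named: electronic energy, B3LYP-D3(BJ)/def2-SVP, the gas phase, with a barrier measured from the separated molecules. The level of the geometry places the saddle point at a barrier of 9.3 kcal/mol above the separated molecules, in electronic energy at B3LYP-D3(BJ)/def2-SVP in the gas phase. For the whole step, the calculation arrives at a reaction energy of -26.7 kcal/mol between the separate, relaxed molecules of the two sides, in electronic energy at B3LYP-D3(BJ)/def2-SVP in the gas phase.

What do three levels with one functional and three different basis sets give on these structures? The first of the three comes out with a barrier of 14.6 kcal/mol above the separated molecules, in electronic energy at M06-2X/6-31G(d)//B3LYP-D3(BJ)/def2-SVP in the gas phase. The whole step there stands at a reaction energy of -26.4 kcal/mol between the separate, relaxed molecules of the two sides, in electronic energy at M06-2X/6-31G(d)//B3LYP-D3(BJ)/def2-SVP in the gas phase. Set against B3LYP-D3(BJ)/def2-SVP, M06-2X/6-31G(d)//B3LYP-D3(BJ)/def2-SVP raises the barrier, counted from the separated molecules, by 5.3 kcal/mol; both barriers are in electronic energy in the gas phase.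

Now the second basis set, which gives a barrier of 17.5 kcal/mol above the separated molecules, in electronic energy at M06-2X/6-311+G(d,p)//B3LYP-D3(BJ)/def2-SVP in the gas phase. Its figure for the whole step is a reaction energy of -20.4 kcal/mol between the separate, relaxed molecules of the two sides, in electronic energy at M06-2X/6-311+G(d,p)//B3LYP-D3(BJ)/def2-SVP in the gas phase. Set against B3LYP-D3(BJ)/def2-SVP, M06-2X/6-311+G(d,p)//B3LYP-D3(BJ)/def2-SVP raises the barrier, counted from the separated molecules, by 8.2 kcal/mol; both barriers are in electronic energy in the gas phase.

The third basis set brings a barrier of 15.4 kcal/mol above the separated molecules, in electronic energy at M06-2X/def2-TZVP//B3LYP-D3(BJ)/def2-SVP in the gas phase. Across the step, the same single points yield a reaction energy of -28.7 kcal/mol between the separate, relaxed molecules of the two sides, in electronic energy at M06-2X/def2-TZVP//B3LYP-D3(BJ)/def2-SVP in the gas phase. Set against B3LYP-D3(BJ)/def2-SVP, M06-2X/def2-TZVP//B3LYP-D3(BJ)/def2-SVP raises the barrier, counted from the separated molecules, by 6.1 kcal/mol; both barriers are in electronic energy in the gas phase.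

What remains are two levels, each with a functional of its own, and each sharing its basis set with a level already met. The one that pairs with the second basis set above yields, on the saddle point, a barrier of 17.4 kcal/mol above the separated molecules, in electronic energy at ωB97X-D/6-311+G(d,p)//B3LYP-D3(BJ)/def2-SVP in the gas phase. From one side of the step to the other, it assigns a reaction energy of -24.0 kcal/mol between the separate, relaxed molecules of the two sides, in electronic energy at ωB97X-D/6-311+G(d,p)//B3LYP-D3(BJ)/def2-SVP in the gas phase. Set against B3LYP-D3(BJ)/def2-SVP, ωB97X-D/6-311+G(d,p)//B3LYP-D3(BJ)/def2-SVP raises the barrier, counted from the separated molecules, by 8.1 kcal/mol; both barriers are in electronic energy in the gas phase.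

The last level to ask about pairs with the third basis set, and its single point on the saddle point comes to a barrier of 14.7 kcal/mol above the separated molecules, in electronic energy at ωB97M-V/def2-TZVP//B3LYP-D3(BJ)/def2-SVP in the gas phase. The two sides of the step then stand at a reaction energy of -31.4 kcal/mol between the separate, relaxed molecules of the two sides, in electronic energy at ωB97M-V/def2-TZVP//B3LYP-D3(BJ)/def2-SVP in the gas phase. Set against B3LYP-D3(BJ)/def2-SVP, ωB97M-V/def2-TZVP//B3LYP-D3(BJ)/def2-SVP raises the barrier, counted from the separated molecules, by 5.4 kcal/mol; both barriers are in electronic energy in the gas phase.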